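Let us put the two structures side by side, `[CH:4]#[C:5][C:6](=[O:1])NC` on the left and `CN[C:6]#[C:5][CH:4]=[O:1]` on the right, and begin where the forecaster began. On seeing them, the forecaster thought of an oxygen atom walking along a chain of three carbons. We can read the bookkeeping off the drawing ourselves. O1 sits on C6, the carbon that also carries the methylamino nitrogen. C6-O1 breaks, and O1-C4 forms at the terminal carbon that bears the hydrogen. The triple bond, drawn between C5 and C4 on the left, is drawn between C6 and C5 on the right. Nothing else in the molecule changes, and O1, C6, C5 and C4 make up a ring of four atoms at the transition state.

Now the reasoning toward the barrier. The forecaster reasoned that the carbon chain would have to bend strongly to bring C4 within reach of O1. It thought that the oxygen would need to use a lone pair to make such a shift possible at all. The forecaster judged that both points should push the barrier up. It also reasoned that the nitrogen stabilises the starting amide, and it expected the product to keep a weaker version of that stabilisation. From that loss the forecaster inferred that the transition state should lie on the late side. For the geometry it pictured both changing bonds as stretched, and it expected the forming bond to be the somewhat shorter of the two.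

Let us turn to what the calculation gives, geometry before energy. At the reactant end of the path we find C6-O1 at 1.22 Å at the reactant end of the path. The saddle point shows lengths of 1.33 Å for O1-C4 and 1.72 Å for C6-O1 at the transition state. At the far end we arrive at O1-C4 at 1.22 Å at the product end of the path.

How far along are the bonds in electronic terms? A word on definitions is needed here: bond orders are Wiberg bond orders in the IAO basis and charges are IAO charges, at B3LYP-D3(BJ)/def2-SVP. The calculation gives O1-C4 with a bond order of 1.22 at the transition state and C6-O1 with a bond order of 0.60. The carbon skeleton shows C5-C4 with a bond order of 1.31 and C6-C5 with a bond order of 1.60. Expressed as progress, the two forming and breaking bonds have made 67% of their change in bond order on average. The calculation also gives a synchronicity of 0.99 at the transition state. As for the shape of the path, the path runs in two stages through a single transition state, with no minimum between them.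

What about the charges on the atoms that trade the oxygen? For the receiving carbon the calculation gives -0.18 e on C4 at the reactant end of the path and then 0.22 e on C4 at the transition state. The oxygen itself carries -0.46 e on O1 at the reactant end of the path and -0.45 e on O1 at the transition state.

Now we need energies, and with them a convention: the level is ωB97M-V/def2-TZVP//B3LYP-D3(BJ)/def2-SVP in the gas phase and the energies are given in electronic energy, unless something else is named; a barrier is counted from the minimum at the reactant end of the path. For the climb to the four-membered ring the calculation gives an 80.1 kcal/mol barrier in electronic energy above the minimum at the reactant end of the path at ωB97M-V/def2-TZVP//B3LYP-D3(BJ)/def2-SVP in the gas phase. Across the two minima it gives a reaction energy of 17.7 kcal/mol in electronic energy between the minima at the two ends of the path at ωB97M-V/def2-TZVP//B3LYP-D3(BJ)/def2-SVP in the gas phase. How much does the choice of functional matter for the climb? On one and the same geometry, the same saddle point gives a barrier in electronic energy above the minimum at the reactant end of the path in the gas phase of 83.4 kcal/mol at B3LYP-D3(BJ)/def2-SVP, 81.5 kcal/mol at M06-2X/def2-TZVP and 80.1 kcal/mol at ωB97M-V/def2-TZVP.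

That leaves us to go through the forecast item by item. On the position of the transition state: the blind forecast that the transition state would be late holds: this is a late transition state. On the bond to C4: the blind forecast of 1.80 Å for O1-C4 at the transition state came out 0.47 Å too long. On the bond to C6: the forecast of 1.90 Å for C6-O1 came out 0.18 Å too long. On the height of the climb: the blind forecast of 58.0 kcal/mol for the barrier in electronic energy above the minimum at the reactant end of the path at ωB97M-V/def2-TZVP//B3LYP-D3(BJ)/def2-SVP in the gas phase came out 22.1 kcal/mol too low.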